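`CO[C:2](=O)[C@@:6]1(C)[CH:9]=[CH:1][C:8](C2CC2)=[CH:3]1`

We start with what sits where on the board. C6 is a ring carbon that carries a methyl group and the ester group, whose carbonyl carbon is C2. On one side of C6 stands C3, a ring carbon with one hydrogen, doubly bonded to C8, and C8 carries the cyclopropyl group. On the other side of C6 stands C9, doubly bonded to C1, and C1 is joined to C8 to complete the ring.

We write the whole step as `CO[C:2](=O)[C@@:6]1(C)[CH:9]=[CH:1][C:8](C2CC2)=[CH:3]1>>CO[C:2](=O)[C@H:3]1[C:6](C)=[CH:9][CH:1]=[C:8]1C1CC1`. C2-C6 breaks and C2-C3 forms. C6-C9 rises to a double bond and C8-C1 rises to a double bond; C3-C8 drops to a single bond and C1-C9 drops to a single bond.

As drawn, from left to right, this step is a [1,5]-sigmatropic shift of an acyl group around a cyclopentadiene ring.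

From these structures the forecaster reasoned that C2 would bridge C6 and C3 in one cyclic motion. It pictured C2 bound in part to both carbons. The path should then have a single stage, with no intermediate and no shoulder. The breaking of C2-C6 and the forming of C2-C3 should go in the same motion, with neither clearly ahead. The forecaster expected the product to lie below the reactant, so the transition state should come early. The forecaster reasoned that the planar carbonyl carbon would take up electron density from the diene in the bridged geometry. The forecaster judged the barrier by setting that ability to bridge against the cost of lengthening the carbon-carbon bond that joins the ester to the ring.

Now we walk along the path. Barriers are counted from the minimum at the reactant end of the path; unless something else is named they are given in electronic energy, in the gas phase, at B3LYP-D3(BJ)/def2-SVP. By bond order is meant the Wiberg bond order in the IAO basis, by charge the IAO charge.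

We keep our eyes on C2 and its two partners, C6 and C3: 50% into the stretch of the path in which the bonds change, the electronic energy at B3LYP-D3(BJ)/def2-SVP in the gas phase stands at 26.9 kcal/mol above the minimum at the reactant end of the path; C2-C3 is 1.87 Å long (bond order 0.40), C2-C6 is 1.81 Å long (0.53).

Where does the transition state lie? The transition state comes at 54% of the stretch of the path in which the bonds change. The blind forecast that the transition state would be early does not hold: the two forming and breaking bonds have made 49% of their change in bond order at the transition state, on average: by that measure (under 40% early, over 60% late) it is central; where it lies on the way, in per cent of the stretch, is another measure.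

Do C2-C6 and C2-C3 change together or one after the other? C2-C6 is half changed at 53% of the stretch of the path in which the bonds change, and C2-C3 is half changed at 54% of that stretch. The blind forecast that the two bonds would change together along the path holds: along the path C2-C6 and C2-C3 change together.

For the profile as a whole, the forecast that the path would run in one stage holds: the path has a single stage.

How high is the saddle point? The calculation gives a barrier of 30.7 kcal/mol in electronic energy above the minimum at the reactant end of the path at ωB97M-V/def2-TZVP//B3LYP-D3(BJ)/def2-SVP in the gas phase. Right beside it stands a barrier of 27.3 kcal/mol in electronic energy above the minimum at the reactant end of the path at B3LYP-D3(BJ)/def2-SVP in the gas phase. The blind forecast of 27.0 kcal/mol for the barrier in electronic energy above the minimum at the reactant end of the path at B3LYP-D3(BJ)/def2-SVP in the gas phase lies 0.3 kcal/mol under the calculated value and counts as a hit.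

Now we watch C2-C3 and C2-C6 once more: 75% into the stretch of the path in which the bonds change, the electronic energy at B3LYP-D3(BJ)/def2-SVP in the gas phase stands at 16.3 kcal/mol above the minimum at the reactant end of the path; C2-C3 is 1.64 Å long (bond order 0.79), C2-C6 is 2.06 Å long (0.15).

At 75% of that stretch the path is not yet at its end: the energy there lies 21.2 kcal/mol above the minimum at the product end of the path. The step has a reaction energy in electronic energy between the minima at the two ends of the path at B3LYP-D3(BJ)/def2-SVP in the gas phase that comes to -4.9 kcal/mol.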